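Question: for the ring closure `CC(C)(C)[C:2]#[N+:1][CH2-:7].C[C:5]#[C:8]Br>>CC(C)(C)[C:2]1=[N:1][CH2:7][C:8](Br)=[C:5]1C`, how high is the barrier at each of the levels applied to the same set of structures, and how does each number stand against that of the geometry's own level?

Two bonds have to be made. C2-C5 forms between the carbon of `CC(C)(C)[C:2]#[N+:1][CH2-:7]` that bears the tert-butyl group and the methyl-bearing carbon of `C[C:5]#[C:8]Br`. C7-C8 forms between the methylene end and the bromine-bearing carbon. No bond is broken as drawn. C5-C8, a triple bond in the alkyne, and N1-C2, a triple bond in its partner, are drawn as double bonds in `CC(C)(C)[C:2]1=[N:1][CH2:7][C:8](Br)=[C:5]1C`. The product holds a ring of five atoms: C2, N1, C7, C8 and C5.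

The saddle point and the minima on both sides of it were optimised at B3LYP-D3(BJ)/def2-SVP in the gas phase; every other level is a single point on those structures. What is open is this. How high is the barrier at the geometry's own level? What does each of the remaining levels give for it? Which way, and by how much, does each shift go? What is the part of the dispersion term?

A convention for the energies comes ahead of them: what follows is electronic energy at B3LYP-D3(BJ)/def2-SVP in the gas phase wherever nothing else is named, with each barrier counted from the complex of the two partners.

As for the barriers, keeping the structures of the saddle point and of the minima on both sides as B3LYP-D3(BJ)/def2-SVP gave them, the barrier in electronic energy above the complex of the two partners in the gas phase is 12.7 kcal/mol at B3LYP-D3(BJ)/def2-SVP, 12.1 kcal/mol at B3LYP/6-31G(d), 13.3 kcal/mol at B3LYP/def2-SVP, 11.5 kcal/mol at B3LYP-D3(BJ)/6-31G(d), 12.9 kcal/mol at B3LYP-D3(BJ)/def2-TZVP and 14.6 kcal/mol at M06-2X/def2-TZVP.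

The reaction energies come next. At the geometry's own level the step has a reaction energy of -89.9 kcal/mol in electronic energy between the minima at the two ends of the path at B3LYP-D3(BJ)/def2-SVP in the gas phase. With the dispersion term left out, the single points yield a reaction energy of -90.7 kcal/mol in electronic energy between the minima at the two ends of the path at B3LYP/6-31G(d)//B3LYP-D3(BJ)/def2-SVP in the gas phase and a reaction energy of -87.2 kcal/mol in electronic energy between the minima at the two ends of the path at B3LYP/def2-SVP//B3LYP-D3(BJ)/def2-SVP in the gas phase. With the term kept, there is a reaction energy of -93.5 kcal/mol in electronic energy between the minima at the two ends of the path at B3LYP-D3(BJ)/6-31G(d)//B3LYP-D3(BJ)/def2-SVP in the gas phase. The triple-zeta single point has a reaction energy of -85.8 kcal/mol in electronic energy between the minima at the two ends of the path at B3LYP-D3(BJ)/def2-TZVP//B3LYP-D3(BJ)/def2-SVP in the gas phase. The remaining single point comes out with a reaction energy of -89.7 kcal/mol in electronic energy between the minima at the two ends of the path at M06-2X/def2-TZVP//B3LYP-D3(BJ)/def2-SVP in the gas phase.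

Now the shifts of the barrier, level by level. Set against B3LYP-D3(BJ)/def2-SVP, B3LYP/6-31G(d)//B3LYP-D3(BJ)/def2-SVP moves the barrier, counted from the complex of the two partners, by 0.6 kcal/mol, which counts as about the same, both in electronic energy in the gas phase. Set against B3LYP-D3(BJ)/def2-SVP, B3LYP-D3(BJ)/6-31G(d)//B3LYP-D3(BJ)/def2-SVP lowers the barrier, counted from the complex of the two partners, by 1.2 kcal/mol, both in electronic energy in the gas phase. Set against B3LYP-D3(BJ)/def2-SVP, B3LYP-D3(BJ)/def2-TZVP//B3LYP-D3(BJ)/def2-SVP moves the barrier, counted from the complex of the two partners, by 0.2 kcal/mol, which counts as about the same, both in electronic energy in the gas phase. Set against B3LYP-D3(BJ)/def2-SVP, M06-2X/def2-TZVP//B3LYP-D3(BJ)/def2-SVP raises the barrier, counted from the complex of the two partners, by 1.9 kcal/mol, both in electronic energy in the gas phase. On the dispersion term itself, at B3LYP-D3(BJ)/def2-SVP, in electronic energy, the D3(BJ) dispersion term moves the barrier, counted from the complex of the two partners, by 0.6 kcal/mol, which counts as about the same.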